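Here is the step, and you start from what has to change in it: `C[C@H:8]1[C:9](Br)=[CH:2][CH2:7][S:6]1(=O)=O>>C/[CH:8]=[C:9](\Br)[CH:2]=[CH2:7].O=[S:6]=O`. Two bonds break, C8-S6 and C7-S6, and both end on the sulfur. Is a bond made between atoms that were apart? No: the making happens along the carbon chain. C8-C9 rises to a double bond, C2-C7 rises to a double bond, and C9-C2 drops to a single bond.

Read the ring as drawn: five atoms, S6, C8, C9, C2 and C7. C8 carries the methyl group, C9 the bromine, and S6 its two oxygens. What leaves is `O=S=O`, and what stays is the diene `[CH2:7]=[CH:2]/[C:9](Br)=[CH:8]/C`, with the methyl group and the bromine still on C8 and C9. As drawn, from left to right, this step is a cheletropic loss of sulfur dioxide from a 3-sulfolene to a diene.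

Where was the saddle point found? It and the minima on both sides were optimised at B3LYP-D3(BJ)/def2-SVP, in gas phase. Three other levels come in as single points on those geometries: M06-2X/def2-TZVP, PBE0-D3(BJ)/def2-TZVP and ωB97M-V/def2-TZVP. The atoms stay where they were optimised; only the level changes. So what is open? How high is the barrier at each level? What reaction energy goes with each? And how far does each barrier stand from the one at the geometry's own level?

Fix the convention now: the level is B3LYP-D3(BJ)/def2-SVP in the gas phase and the energies are given in electronic energy, unless something else is named; a barrier is counted from the reactant at its lowest located minimum.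

Start where the geometry was found. Here the step has a barrier in electronic energy above the reactant at its lowest located minimum at B3LYP-D3(BJ)/def2-SVP in the gas phase that comes to 19.4 kcal/mol. Now go through the single points, one name after another. The first brings a barrier in electronic energy above the reactant at its lowest located minimum at M06-2X/def2-TZVP//B3LYP-D3(BJ)/def2-SVP in the gas phase that comes to 30.8 kcal/mol. With the second you read a barrier in electronic energy above the reactant at its lowest located minimum at PBE0-D3(BJ)/def2-TZVP//B3LYP-D3(BJ)/def2-SVP in the gas phase that comes to 31.2 kcal/mol. The third gives you a barrier in electronic energy above the reactant at its lowest located minimum at ωB97M-V/def2-TZVP//B3LYP-D3(BJ)/def2-SVP in the gas phase that comes to 32.9 kcal/mol.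

Now the reaction energies, in the same order, with the diene and the sulfur dioxide on one side and the ring on the other. Start again where the geometry was found. Here the step has a 6.6 kcal/mol reaction energy in electronic energy between the separate, relaxed molecules of the two sides at B3LYP-D3(BJ)/def2-SVP in the gas phase. The first single point brings a 14.9 kcal/mol reaction energy in electronic energy between the separate, relaxed molecules of the two sides at M06-2X/def2-TZVP//B3LYP-D3(BJ)/def2-SVP in the gas phase. With the second you read a 22.6 kcal/mol reaction energy in electronic energy between the separate, relaxed molecules of the two sides at PBE0-D3(BJ)/def2-TZVP//B3LYP-D3(BJ)/def2-SVP in the gas phase. The third gives you a 15.6 kcal/mol reaction energy in electronic energy between the separate, relaxed molecules of the two sides at ωB97M-V/def2-TZVP//B3LYP-D3(BJ)/def2-SVP in the gas phase.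

That leaves the last question: how far does each single-point barrier stand from the barrier where the geometry was found? Take them in the same order. For the first, in electronic energy in the gas phase, the change from B3LYP-D3(BJ)/def2-SVP to M06-2X/def2-TZVP//B3LYP-D3(BJ)/def2-SVP raises the barrier, counted from the reactant at its lowest located minimum, by 11.4 kcal/mol. For the second, in electronic energy in the gas phase, the change from B3LYP-D3(BJ)/def2-SVP to PBE0-D3(BJ)/def2-TZVP//B3LYP-D3(BJ)/def2-SVP raises the barrier, counted from the reactant at its lowest located minimum, by 11.8 kcal/mol. And for the third, in electronic energy in the gas phase, the change from B3LYP-D3(BJ)/def2-SVP to ωB97M-V/def2-TZVP//B3LYP-D3(BJ)/def2-SVP raises the barrier, counted from the reactant at its lowest located minimum, by 13.5 kcal/mol.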